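`C[C:4]#[N+:6][O-:1].FC(F)(F)/[N:5]=[CH:7]/c1ccccc1>>C[C:4]1=[N:6][O:1][C@H:7](c2ccccc2)[N:5]1C(F)(F)F`

`[CH:4]#[N+:6][O-:1].FC(F)(F)/[N:5]=[CH:7]/c1ccccc1>>FC(F)(F)[N:5]1[CH:4]=[N:6][O:1][C@H:7]1c1ccccc1`

Read from left to right, both reactions drawn here are of one class: each is a 1,3-dipolar cycloaddition of a nitrile oxide to an imine.

The single change between the two structures is the group on C4: the methyl member has a methyl group there, and the hydrogen member has a hydrogen atom. In each reaction C4 belongs to the nitrile oxide, whose atoms are bonded in the sequence C4, N6, O1, with a triple bond C4-N6, a formal positive charge on N6 and a formal negative charge on O1. The imine is one and the same molecule in both members: N5 carries a trifluoromethyl group, C7 carries a phenyl ring and a hydrogen atom, and a double bond joins N5 and C7. The new bonds are C4-N5 and O1-C7, and no bond is drawn as breaking. C4-N6 drops to a double bond, and N5-C7 drops to a single bond. The changed group therefore stands directly on a reacting atom, one that gains a bond to N5. Each product is a neutral five-membered ring of C4, N6, O1, C7 and N5, with the trifluoromethyl group on N5 and the phenyl ring on C7. The product of the methyl member has its methyl group on C4, and the product of the hydrogen member has its hydrogen atom there.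

The numbers compared are electronic energies in the gas phase; both members' barriers are counted from the separated molecules; two barriers that lie 1.0 kcal/mol or less apart count as too close to call; both levels are asked on one set of geometries, optimised at B3LYP-D3(BJ)/def2-SVP.

The methyl member's barrier stands at 6.6 kcal/mol and the hydrogen member's at 9.5 kcal/mol at B3LYP-D3(BJ)/def2-SVP, a gap of 2.9 kcal/mol with the methyl member as the lower.

At ωB97M-V/def2-TZVP one finds a barrier of 10.0 kcal/mol for the methyl member and of 13.4 kcal/mol for the hydrogen member, a gap of 3.4 kcal/mol with the methyl member as the lower.

With the change of level the methyl member's barrier moves by +3.4 kcal/mol and the hydrogen member's by +3.9 kcal/mol; the hydrogen member's barrier less the methyl member's makes a gap of +2.9 kcal/mol before the change and of +3.4 kcal/mol after, a move of 0.5 kcal/mol.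

Over 70 counted pairs, made of 61 reactions of this class, 4.0 kcal/mol is the median size of a barrier's move and 0.6 kcal/mol that of a gap's; eight of ten gaps move by 1.0 kcal/mol or less; the order that is called at B3LYP-D3(BJ)/def2-SVP, in 59 pairs, stands at ωB97M-V/def2-TZVP in 45, is turned round in 1 and is too close to call in 13; this pair is among those counted.

Should a further pair of this class come up, what the gap is at B3LYP-D3(BJ)/def2-SVP serves as the estimate at ωB97M-V/def2-TZVP, and 1.0 kcal/mol is what eight of ten keep within; against a gap's 0.6 kcal/mol, a barrier's own median move is 4.0 kcal/mol: twice as much or more; how true either level is lies outside these numbers.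

Here the gap moves by 0.5 kcal/mol and so lies within the 1.0 kcal/mol that eight of ten keep; the methyl member has the lower barrier at B3LYP-D3(BJ)/def2-SVP and at ωB97M-V/def2-TZVP alike: the order holds.

How often such an estimate holds was counted on some computed cases of the class; for further cases it may hold less often.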